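The propanoyl member: `C[C:2]#[N+:1][CH2-:5].CCC(=O)/[CH:7]=[CH:6]\C>>CCC(=O)[C@H:7]1[C:2](C)=[N:1][CH2:5][C@H:6]1C`. The trifluoromethyl member: `C[C:2]#[N+:1][CH2-:5].C/[CH:6]=[CH:7]\C(F)(F)F>>C[C:2]1=[N:1][CH2:5][C@H:6](C)[C@@H:7]1C(F)(F)F`. One class holds both reactions shown: taken from left to right as drawn, either one is a 1,3-dipolar cycloaddition of a nitrile ylide to an alkene.

Both members start from the same nitrile ylide, with C5 as its methylene end, N1 in the middle and C2 carrying a methyl group. In both, the second molecule on the left-hand side is an alkene with a methyl group on C6, and C7 is the alkene carbon that carries the group in question. The right-hand side of each reaction is a single molecule, a five-membered ring that runs C2, N1, C5, C6, C7 and back to C2. Two bonds are new there: C2-C7 and C5-C6. C7-C6 drops to a single bond, and the triple bond at N1 appears as a double bond in the ring. The plus charge on N1 and the minus charge on C5 are gone. The one group that changes is the one on C7: in the propanoyl member it is a propanoyl group, attached through its carbonyl carbon, and in the trifluoromethyl member it is a trifluoromethyl group. On each side it sits directly on C7, an atom whose bonds change. On the left, that places it next to C6; on the right, it hangs off the ring, next to both C6 and C2.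

The structures of reactants and products were optimised once, at B3LYP-D3(BJ)/def2-SVP, and their harmonic frequencies come from that level too; either member's reaction energy is a difference between the separate, relaxed molecules of the two sides: right-hand side less left-hand side; a difference of 1.0 kcal/mol or less is too close to call; above that, the lower reaction energy is the more negative or less positive one; neither the level nor the medium changes: each number is a reaction energy at B3LYP-D3(BJ)/def2-SVP in the gas phase; the zero-point-corrected energy of a molecule is its electronic energy together with what its harmonic vibrations hold at absolute zero. Taken in electronic energy, the reaction energy is -68.3 kcal/mol in the propanoyl member's case and -73.7 kcal/mol in the trifluoromethyl member's: a difference of 5.4 kcal/mol, and the trifluoromethyl member lies lower. In the zero-point-corrected energy the reaction energy of the propanoyl member is -62.4 kcal/mol and that of the trifluoromethyl member -67.4 kcal/mol; the trifluoromethyl member's reaction energy is the lower of the two, by 5.0 kcal/mol. On paper, the trifluoromethyl member's reaction forwards and the propanoyl member's backwards add up to an exchange, whose energy is the trifluoromethyl member's reaction energy less the propanoyl member's. From electronic energy to the zero-point-corrected energy, +5.9 kcal/mol is the shift of the propanoyl member's reaction energy and +6.3 kcal/mol that of the trifluoromethyl member's: the difference goes from -5.4 kcal/mol to -5.0 kcal/mol, a change of 0.4 kcal/mol. For this class the count runs over 149 pairs, which draw on 176 reactions: the median shift of a reaction energy is 6.2 kcal/mol in size, the median change of a difference 0.2 kcal/mol; eight in ten differences change by 0.5 kcal/mol or less; for the 115 pairs that can be ranked in electronic energy, the ranking in the zero-point-corrected energy is the same in 112, reversed in none and too close to call in 3; this pair was itself counted. For a pair of the class that was not counted, carry the difference in electronic energy over unchanged; eight times out of ten the difference in the zero-point-corrected energy lies within 0.5 kcal/mol of that; the ranking is kept in 112 of 115 ranked pairs; the 0.2 kcal/mol of a difference compares with 6.2 kcal/mol for a reaction energy on its own: at least double; the 0.5 kcal/mol reflects how the differences scatter, not how accurate the harmonic treatment is. Carried over unchanged, this pair's difference would be off by 0.4 kcal/mol, within the 0.5 kcal/mol allowed; the ranking is the same both times: the trifluoromethyl member lies lower in electronic energy and in the zero-point-corrected energy.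

How often such an estimate holds was counted on some computed cases of the class; for further cases it may hold less often.

On the same geometries the more reliable ωB97M-V/def2-TZVP gives electronic reaction energies of -76.5 kcal/mol for the propanoyl member and -79.2 kcal/mol for the trifluoromethyl member.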